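The tert-butyl member: `CC(C)(C)[N+:6]([BH3-:5])=[C:8](C)C>>CC(C)(C)[N:6]([BH2:5])[CH:8](C)C`. The benzyl member: `C[C:8](C)=[N+:6](Cc1ccccc1)[BH3-:5]>>C[CH:8](C)[N:6](Cc1ccccc1)[BH2:5]`.

As drawn, from left to right, either reaction is a hydride shift from boron to carbon in the Lewis adduct of a borane and an imine.

Same in both: B5 carries three hydrogens, one of them H5, and is bonded to N6. N6 is double-bonded to C8, and C8 carries two methyl groups. Each molecule is drawn with a formal minus charge on B5 and a formal plus charge on N6. The bond changes are shared too: B5-H5 breaks and H5-C8 forms, which puts H5 on C8, the carbon on the far side of N6 from boron. In the same step C8-N6 drops to a single bond.

The one group that differs sits on N6, the atom next to both B5 and C8. H5 is never drawn on N6, and the group's own bond to N6 is drawn alike on both sides of the arrow. In the tert-butyl member, N6 bears a carbon with three methyl groups. In the benzyl member, N6 bears a methylene carbon with a phenyl ring on it.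

Each product is a neutral amine-type nitrogen, N6, holding three things: B5 with its two remaining hydrogens, an isopropyl group built from C8, H5 and the two methyls, and the member's own group, tert-butyl or benzyl.

Which barrier is the lower is said only for gaps over 1.0 kcal/mol; a barrier means, for both members, the height above the reactant at its lowest located minimum; electronic energy and the level B3LYP-D3(BJ)/def2-SVP apply to every barrier here; no structure is optimised anew in the solvent model: the geometries are the gas-phase ones. The tert-butyl member comes to a barrier of 21.2 kcal/mol in the gas phase, the benzyl member to one of 27.2 kcal/mol; the gap is 6.0 kcal/mol, and the lower barrier is the tert-butyl member's. The tert-butyl member's barrier stands at 22.8 kcal/mol and the benzyl member's at 28.6 kcal/mol in a conductor-like polarizable continuum model of toluene: the tert-butyl member has the lower barrier, by 5.8 kcal/mol. The change from the gas phase to the conductor-like model of toluene moves the tert-butyl member's barrier by +1.6 kcal/mol and the benzyl member's by +1.4 kcal/mol; the gap, the benzyl member's barrier less the tert-butyl member's, goes from +6.0 kcal/mol to +5.8 kcal/mol: a move of 0.2 kcal/mol. For the 115 pairs counted in this class, which 80 reactions make up, by size, the median move is 1.4 kcal/mol for a barrier and 0.3 kcal/mol for a gap, and eight gaps of ten move by 0.6 kcal/mol or less; among the 75 pairs with a called gap in the gas phase the order is the same in the conductor-like model of toluene for 71, the other way round for none and too close to call for 4; this pair is one of those counted. When a further pair of the class is taken up, the estimate of the gap in the conductor-like model of toluene is the gap in the gas phase, to within 0.6 kcal/mol in eight cases of ten; against a gap's 0.3 kcal/mol, a barrier's own median move is 1.4 kcal/mol: twice as much or more; these numbers are on the change of medium alone, not on how true the continuum model is. For this pair the gap's move is 0.2 kcal/mol: within the 0.6 kcal/mol that covers eight cases of ten; the tert-butyl member has the lower barrier in the gas phase and in the conductor-like model of toluene alike: the order holds.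

How often such an estimate holds was counted on some computed cases of the class; for further cases it may hold less often.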